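`[F:4][C:8][F:7].CC(C)(C)[C:2]#[C:6]c1ccccc1>>CC(C)(C)[C:2]1=[C:6](c2ccccc2)[C:8]1([F:4])[F:7]`

`[F:4][C:8][F:7].O=[N+]([O-])c1ccc([C:2]#[C:6]c2ccccc2)cc1>>O=[N+]([O-])c1ccc([C:2]2=[C:6](c3ccccc3)[C:8]2([F:4])[F:7])cc1`

One class holds both reactions shown: taken from left to right as drawn, either one is an addition of a singlet carbene to an alkyne (a cyclopropene forms).

The two reactions differ in one place: the group on C2 is a tert-butyl group in the tert-butyl member and a 4-nitrophenyl group in the 4-nitrophenyl member. In each member the left-hand side holds two separate molecules: the carbene, whose carbon C8 bears F4 and F7, and an alkyne with the triple bond C2-C6, whose C6 end bears a phenyl ring. The right-hand side of each member is one molecule with a three-membered ring. That ring consists of C2, C6 and C8. Two bonds stand on the right-hand side that the left-hand side lacks, C8-C2 and C8-C6, and both tie the carbene carbon to the alkyne carbons. C2-C6, drawn triple on the left-hand side, is drawn double on the right-hand side, and no pair of atoms bonded on the left-hand side is parted on the right-hand side. The changed group is attached directly to C2, an atom whose bonds change, on both sides of each reaction: at an end of the triple bond on the left-hand side, at a ring atom of the double bond on the right-hand side. In the tert-butyl member the atom bonded to C2 is the quaternary carbon of the group; in the 4-nitrophenyl member it is a carbon of the benzene ring. The nitro group of that member stands para to this carbon, at a remove of the whole benzene ring from the atoms whose bonds change.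

Right-hand side less left-hand side, taken between the separate, relaxed molecules of the two sides: that is either member's reaction energy; two reaction energies within 1.0 kcal/mol of each other are too close to call; otherwise the more negative one is named as the lower; the level B3LYP-D3(BJ)/def2-SVP and the gas phase are common to the four reaction energies; the structures of reactants and products were optimised once, at B3LYP-D3(BJ)/def2-SVP, and their harmonic frequencies come from that level too; in the free energies the temperature is 298.15 K and each molecule is an ideal gas at 1 atm; a product that is one molecule has less free motion than the two reactants had, and only the free energy counts that loss of entropy.

In electronic energy the tert-butyl member shows a reaction energy of -59.0 kcal/mol, the 4-nitrophenyl member one of -56.6 kcal/mol; the two differ by 2.4 kcal/mol, with the tert-butyl member the lower.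

Taken in free energy, the reaction energy is -42.7 kcal/mol in the tert-butyl member's case and -41.6 kcal/mol in the 4-nitrophenyl member's, so that the tert-butyl member lies 1.1 kcal/mol lower.

The difference, the 4-nitrophenyl member's reaction energy less the tert-butyl member's, is what a formal exchange would cost or give: the 4-nitrophenyl member's reaction forwards together with the tert-butyl member's backwards.

From electronic energy to free energy, +16.3 kcal/mol is the shift of the tert-butyl member's reaction energy and +15.0 kcal/mol that of the 4-nitrophenyl member's; the difference reads +2.4 kcal/mol in electronic energy and +1.1 kcal/mol in free energy and so changes by 1.3 kcal/mol.

For 249 counted pairs from 147 reactions of the class, by size, reaction energies shift by 15.8 kcal/mol in the median and differences change by 0.4 kcal/mol; eight in ten differences change by no more than 0.8 kcal/mol; ranking is possible in electronic energy for 101 pairs: in free energy the ranking comes out the same in 63, opposite in none, too close to call in 38; this pair was itself counted for the class.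

For one more pair from the class, the difference in electronic energy is kept as the estimate in free energy, with 0.8 kcal/mol either way covering eight cases out of ten; of the 101 ranked pairs the ranking survives in 63; for a single reaction energy the median shift is 15.8 kcal/mol: at least twice a difference's 0.4 kcal/mol; agreement between the two settings is counted; the accuracy of the harmonic treatment is a separate matter.

Held against that rule, this pair's difference changes by 1.3 kcal/mol, outside the rule's 0.8 kcal/mol; in electronic energy as in free energy, the lower reaction energy belongs to the tert-butyl member.

How often such an estimate holds was counted on some computed cases of the class; for further cases it may hold less often.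

With the geometries unchanged, a better level, ωB97M-V/def2-TZVP, gives electronic reaction energies of -52.7 kcal/mol for the tert-butyl member and -50.9 kcal/mol for the 4-nitrophenyl member.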